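Take the structures as drawn and see which groups sit on or next to the reacting atoms: `O=[N+]([O-])c1ccc([C:4](=[O:9])/[CH:1]=[CH:6]\[O:5][SiH3:8])cc1>>O=[N+]([O-])c1ccc(/[C:4]([O:9][SiH3:8])=[CH:1]/[CH:6]=[O:5])cc1`. The step drawn here, read from left to right, is a 1,5-shift of a silyl group between the two oxygens of a silyl enol ether of a 1,3-dicarbonyl compound. What do you find on the left? You have a ketone: C4 carries O9 through a double bond, and it also bears a benzene ring with a nitro group in the para position. The third partner of C4 is C1. C1 and C6 each carry one hydrogen and share a double bond, with C4 and O5 drawn on the same side of it. O5 is bonded to C6 and holds the silyl group, whose silicon, Si8, carries three hydrogens. And what do you find on the right? Now C6 is an aldehyde carbon, with its hydrogen and a double bond to O5, while O9 on C4 is the oxygen that holds the silyl group. The double bond between C4 and C1 is drawn with O9 and C6 on the same side. Which bonds change? Start at silicon: the O9-Si8 bond forms and the O5-Si8 bond breaks, so Si8 passes from O5 to O9. Now look along the chain of carbons. C4-C1 rises to a double bond, and C6-O5 rises to a double bond. O9-C4 drops to a single bond, and C1-C6 drops to a single bond. The level is B3LYP-D3(BJ)/def2-SVP throughout, and the kind of energy is electronic; every barrier is taken from the reactant at its lowest located minimum; every structure stays as optimised in the gas phase; a solvent model changes the energy alone. This step's barrier is 4.5 kcal/mol in a conductor-like polarizable continuum model of acetonitrile and 4.3 kcal/mol in the SMD (solvation model based on density) continuum model of acetonitrile, a shift of -0.2 kcal/mol with the change of model. Across the 171 steps counted in this class, a median shift of -0.2 kcal/mol is found, and a span of -0.3 kcal/mol to -0.2 kcal/mol for eight of ten; this step belongs to those counted and lies at the upper edge of that span. If a further step of this class is in question, the class's rule gives that step's barrier in the SMD model of acetonitrile as the one in the conductor-like model of acetonitrile less 0.2 kcal/mol; the margin on that is 0.1 kcal/mol, the span's greatest distance from the median; that margin is on the change of model alone. Put to this step, the rule gives 4.5 kcal/mol less 0.2 kcal/mol, or 4.3 kcal/mol: to the tenth the barrier computed in the SMD model of acetonitrile; the barrier in the conductor-like model of acetonitrile, left as it is, lies 0.2 kcal/mol from the value computed in the SMD model of acetonitrile.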